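Which bonds have to be made and broken in `N#C[c:6]1[cH:2][cH:9]o[cH:4]1.C1CC1[CH:5]=[O:1]>>N#C[C:6]1=[CH:2][C@@H:9]2O[C@H:4]1[O:1][C@@H:5]2C1CC1`, and what barrier does the step carry? The step drawn here, read from left to right, is a hetero-Diels-Alder reaction of a diene with a heterodienophile.

The bonds to be made are C9-C5 and C4-O1, and neither exists in the reactants. No bond is lost outright: the other four changes are changes of order. One reactant, `N#C[c:6]1[cH:2][cH:9]o[cH:4]1`, is a furan ring. Its ring oxygen is bonded to C9 and to C4, and the ring carbons run C9, C2, C6, C4. C9, C2 and C4 each bear a hydrogen, and C6 bears the cyano group. The reacting ends of the diene are C9 and C4, the two carbons attached to the ring oxygen. C4 stands next to the cyano-bearing C6, whereas C9 stands next to C2, which bears hydrogen. The other reactant, `[O:1]=[CH:5]C1CC1`, is cyclopropanecarbaldehyde. C5 is its aldehyde carbon, doubly bonded to O1, and C5 bears a hydrogen and the cyclopropane ring. C9 pairs with C5 and C4 with O1: carbon to carbon at one end, carbon to oxygen at the other. As drawn, C5-O1 drops to a single bond. In the furan ring, C9-C2 and C6-C4 drop to single bonds, and C2-C6 rises to a double bond.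

The product, `N#C[C:6]1=[CH:2][C@@H:9]2O[C@H:4]1[O:1][C@@H:5]2C1CC1`, is a bridged bicycle. The furan oxygen still links C9 and C4, which are now bridgeheads. O1 and C5 make up a new bridge between them, and C2 and C6, now doubly bonded, make up the third. C9 now bears C5, C4 bears O1, and C5 keeps its hydrogen and the cyclopropane ring.

Barriers from the separated molecules, in electronic energy, in the gas phase, on geometries optimised at B3LYP-D3(BJ)/def2-SVP. At B3LYP/def2-SVP this step's barrier is 34.5 kcal/mol, at B3LYP-D3(BJ)/def2-SVP 28.2 kcal/mol: a move by -6.3 kcal/mol. Eight of ten of the 638 steps of its class computed alike show a move between -8.9 kcal/mol and -6.0 kcal/mol, with a median of -7.2 kcal/mol: this step lies inside that span. What to allow for on a next step of this class computed alike: 1.7 kcal/mol around the barrier at B3LYP/def2-SVP with the class's median added, as in eight of ten or more of these steps. This step's own sum, 27.3 kcal/mol, misses its barrier at B3LYP-D3(BJ)/def2-SVP by 0.9 kcal/mol: within the allowance.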